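`C[BH-:5](C)[O+:6]=[CH:2]c1cccc(F)c1`

Study notes, reading the drawing. Start with the groups at the reacting atoms: boron B5 bears two methyl groups beside H5, and carbon C2, double-bonded to O6, bears a meta-fluorophenyl ring and one hydrogen of its own. The step as drawn: `C[BH-:5](C)[O+:6]=[CH:2]c1cccc(F)c1>>C[B:5](C)[O:6][CH2:2]c1cccc(F)c1`. As drawn, from left to right, this step is a hydride shift from boron to carbon in the Lewis adduct of a borane and a carbonyl compound. The left side is one molecule, an adduct whose boron and carbonyl parts are tied through a single B5-O6 link, with a formal negative charge on B5 and a formal positive charge on O6. Its carbonyl part is a meta-fluorobenzaldehyde unit, and its boron part is dimethylborane. The right side is also one molecule, a neutral boron alkoxide, where O6 links a dimethylboryl group to a meta-fluorobenzyl group. New on the product side is H5-C2, and gone from it is B5-H5. C2-O6 drops to a single bond. Neither formal charge appears on the right. C2 has four single bonds on the product side, against three neighbours in the adduct, and its two hydrogens are the former H5 and the one it started with. B5 has three neighbours on the product side, against four in the adduct. Everything here is at B3LYP-D3(BJ)/def2-SVP in the gas phase, the geometries and harmonic frequencies too; throughout this class one molecule becomes another; both reaction energies are taken between the reactant and the product, each at its lowest located minimum, the reactant side's energy being taken off the product side's; free energies are for ideal gases at 298.15 K, each species at 1 atm. For this step the calculation gives a reaction energy of -40.6 kcal/mol in electronic energy and of -39.1 kcal/mol in free energy: its correction is +1.5 kcal/mol. The correction splits into +2.0 kcal/mol from zero-point energy and thermal enthalpy and -0.5 kcal/mol from the entropy term. Whatever the class, over 14,077 computed steps in which one molecule becomes another, the largest with 26 non-hydrogen atoms, 0.0 kcal/mol is the median correction, and from -1.7 kcal/mol to +2.8 kcal/mol lie four in five; for any such step of a class not counted here the electronic reaction energy stands as the estimate; margin 2.8 kcal/mol. Set apart as this class, 253 counted steps show a median correction of +2.8 kcal/mol, with +1.7 kcal/mol to +3.7 kcal/mol for four in five; the step told here stands under that range. With the class known, add 2.8 kcal/mol to a further step's electronic reaction energy to get the one in free energy, with a margin of 1.1 kcal/mol, that range's farthest reach from its median; both margins are on the correction between the two kinds of energy, neither on the level's own error. Here the rule by the count of molecules leaves -40.6 kcal/mol as it stands, and the calculation gives -39.1 kcal/mol: a gap of 1.5 kcal/mol, inside that rule's margin of 2.8 kcal/mol. The class's rule yields -40.6 kcal/mol plus 2.8 kcal/mol, that is -37.8 kcal/mol, and leaves 1.3 kcal/mol to the computed -39.1 kcal/mol: outside the class's margin of 1.1 kcal/mol; here the class's rule comes nearer.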